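`CS[C:9]1=[CH:8][C@H:6]2[C:5](C(F)(F)F)=[CH:11][C@@H:2]1[C:3](=O)[O:10]2`

C2-C3 and C6-O10 are the bonds to look for in `CS[C:9]1=[CH:8][C@H:6]2[C:5](C(F)(F)F)=[CH:11][C@@H:2]1[C:3](=O)[O:10]2>>O=[C:3]=[O:10].CS[c:9]1[cH:2][cH:11][c:5](C(F)(F)F)[cH:6][cH:8]1`. The step drawn here, read from left to right, is a retro-Diels-Alder loss of carbon dioxide from the bicyclic adduct of a 2-pyrone and an alkyne.

On the left stands one molecule, a bridged bicyclic lactone. Its all-carbon ring has six members. C2 and C6 are the bridgeheads, each with one hydrogen, and three two-atom bridges span them: C9 and C8, C11 and C5, C3 and O10. C9 and C8 share a double bond, as do C11 and C5. C9 carries a methylthio group, and C8 a hydrogen. C5 carries a trifluoromethyl group, and C11 a hydrogen. C3 is the lactone carbonyl carbon, with its carbonyl oxygen, and O10 is the ring oxygen that links it to C6.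

On the right stand two molecules. As drawn, C2-C3 breaks and C6-O10 breaks, and no new bond joins two atoms that were apart on the left. The first product is carbon dioxide, made of C3, O10 and the carbonyl oxygen, and O10-C3 rises to a double bond. The second product is a benzene ring made of C2, C9, C8, C6, C5 and C11, with C9 and C5 para to each other. C2-C9, C2-C11, C5-C6 and C6-C8 are drawn as single bonds on the left and are ring bonds of the benzene on the right. C9-C8 and C11-C5 are drawn as double bonds on the left and are ring bonds of the same benzene on the right.

The geometries come from B3LYP-D3(BJ)/def2-SVP and stay the same at both levels; by reaction energy is meant the difference between the separate, relaxed molecules of the two sides; electronic energies in the gas phase are used throughout. At B3LYP/def2-SVP this step's reaction energy is -53.9 kcal/mol; at B3LYP-D3(BJ)/def2-SVP it is -48.0 kcal/mol; that is a shift of +5.9 kcal/mol. Within the class, over 367 counted steps, the shift has a median of +5.7 kcal/mol, eight of ten from +5.4 kcal/mol to +6.4 kcal/mol; this step is among those counted and lies inside that span. With a further step of this class in hand, add 5.7 kcal/mol to the value at B3LYP/def2-SVP, and the result estimates that step's reaction energy at B3LYP-D3(BJ)/def2-SVP, allowing 0.7 kcal/mol, that span's farthest reach from its median; such a margin covers the move from one level to the other and says nothing of the error left at the second. This step by the rule: -53.9 kcal/mol plus 5.7 kcal/mol comes to -48.2 kcal/mol; the calculation at B3LYP-D3(BJ)/def2-SVP has -48.0 kcal/mol; the difference, 0.2 kcal/mol, is inside the margin.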